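`FC(F)[CH2:3][OH:6].C1CC1[N:7]=[CH2:9]`

Let us start with what hangs on the reacting atoms. C3 carries O6 as its hydroxyl oxygen, with H6 on O6, and it also carries H3; right next to C3 stands a difluoromethyl group. In the other partner, N7 bears a cyclopropyl ring and is joined by a double bond to C9, a methylene end. We write the reaction out: `FC(F)[CH2:3][OH:6].C1CC1[N:7]=[CH2:9]>>FC(F)[CH:3]=[O:6].C1CC1[NH:7][CH3:9]`. As drawn, from left to right, this step is an uncatalysed transfer of two hydrogens from an alcohol to an imine. We see H3-C3 and O6-H6 break, while H3-C9 and H6-N7 form. C3-O6 rises to a double bond, and C9-N7 drops to a single bond.

From the structures one would expect the four reacting centres and the two hydrogens to close one cycle, so all four bond changes should pass through a single transition state and the path should run in one stage. The forecaster reasoned that the difluoromethyl group would make H3 harder to release as a hydride from C3, which would raise the barrier. The forecaster reasoned that the same group would make H6 more acidic, and it thought that this would partly compensate. The forecaster judged that the aldehyde would cost more than saturating the imine would pay back. An uphill step should place the transition state late, with H3-C3 stretched and H3-C9 still long. The forecaster concluded that H3-C3 would change before H3-C9.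

We now walk the path from the reactant end. Unless something else is named, barriers are counted from the complex of the two partners and given in electronic energy, in the gas phase, at B3LYP-D3(BJ)/def2-SVP. The bond orders are of Wiberg's kind, in the IAO basis. We watch H3 and H6, and in the calculation the point at 5% of the stretch of the path in which the bonds change has an electronic energy at B3LYP-D3(BJ)/def2-SVP in the gas phase of 17.2 kcal/mol above the complex of the two partners, with 1.93 Å for H3-C9 (bond order 0.05), 1.56 Å for H6-N7 (0.19), 1.11 Å for H3-C3 (0.88), 1.00 Å for O6-H6 (0.69).

Where does the transition state lie? The transition state lies at 46% of the stretch of the path in which the bonds change. The blind forecast that the transition state would be late does not hold: judged by how far the bond changes have come at the transition state, 54% on average (under 40% early, over 60% late), the transition state is central; the per cent of the stretch says where it lies on the way, which is another measure.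

How high does it stand? The calculation gives a 40.4 kcal/mol barrier at ωB97M-V/def2-TZVP//B3LYP-D3(BJ)/def2-SVP in the gas phase, in electronic energy, above the complex of the two partners. The path itself carries a 34.3 kcal/mol barrier at B3LYP-D3(BJ)/def2-SVP in the gas phase, in electronic energy, above the complex of the two partners. The blind forecast of 33.0 kcal/mol for the barrier in electronic energy above the complex of the two partners at B3LYP-D3(BJ)/def2-SVP in the gas phase lies 1.3 kcal/mol under the calculated value and counts as a hit.

Do the four bonds change together or one after the other? Along the path O6-H6 changes before H3-C3, and along the path H6-N7 changes before H3-C9. The blind forecast that H3-C3 would change before H3-C9 along the path stays open: the calculation does not settle it. Next, the shape of the path. The forecast that the path would run in one stage holds: along the path the bonds change in one stage.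

We return to H3 and to the carbons C3 and C9, and in the calculation the point at 95% of the stretch of the path in which the bonds change has an electronic energy at B3LYP-D3(BJ)/def2-SVP in the gas phase of 17.9 kcal/mol above the complex of the two partners, with 1.13 Å for H3-C9 (bond order 0.85), 1.02 Å for H6-N7 (0.87), 1.87 Å for H3-C3 (0.08), 1.92 Å for O6-H6 (0.03). From the point at 95% of that stretch the energy has 6.1 kcal/mol yet to fall to the minimum at the product end of the path. The computed step has a reaction energy of 11.8 kcal/mol at B3LYP-D3(BJ)/def2-SVP in the gas phase, in electronic energy, between the minima at the two ends of the path.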